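Question: in `C[C:1]1(C)[C:8](=O)[CH:7]=[C:5]1CC#N>>C[C:1](C)=[C:5](CC#N)[CH:7]=[C:8]=O`, which bonds change, and what barrier does the calculation give for the step?

C1 carries two methyl groups and no hydrogen, and it is bonded to the carbonyl carbon C8 on one side and to the alkene carbon C5 on the other. C5 carries a cyanomethyl group, a methylene joined to the cyano group, and C7 carries the one hydrogen on the ring. C8 bears the ketone oxygen. The reactant `C[C:1]1(C)[C:8](=O)[CH:7]=[C:5]1CC#N` is a cyclobutenone, and its ring as drawn has four members, all carbon. The double bond of the ring lies between C7 and C5, and C1 is the one ring atom with four single bonds.

The product `C[C:1](C)=[C:5]([CH:7]=[C:8]=O)CC#N` has no ring, so one ring bond has to break. It holds the same atoms as the reactant, and every hydrogen stays on its carbon. One bond breaks and none forms. The product shows which ring bond goes: C1 and C8 stand apart there, with C5 and C7 between them. C1-C8 breaks. The other three ring bonds stay, each with another order: C5-C1 rises to a double bond, C7-C5 drops to a single bond and C8-C7 rises to a double bond. The open chain runs from C1 through C5 and C7 to C8, and C8 ends with double bonds to C7 and to oxygen, which makes the end of the chain a ketene. C1 becomes an alkene carbon that still holds both methyl groups, and the cyanomethyl group remains on C5, outside every bond that changes.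

What remains is the height of the barrier on the path from ring to chain.

No structure was relaxed in a solvent: each number there rests on single points at the gas-phase geometries and is set against the gas phase; energies are electronic, at B3LYP-D3(BJ)/def2-SVP, the barrier counted from the minimum at the reactant end of the path; 0.5 kcal/mol or less counts as about the same.

For this ring opening, the calculation gives a barrier of 28.2 kcal/mol in the gas phase.

For acetonitrile, the conductor-like model raises the barrier by 2.1 kcal/mol; SMD raises it by 2.3 kcal/mol.

For toluene, the conductor-like model raises the barrier by 1.1 kcal/mol; SMD raises it by 1.3 kcal/mol.

Of the two solvents in the conductor-like model, acetonitrile gives the higher barrier, by 1.0 kcal/mol.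

Charges are IAO charges.

The labelled atoms are C1, C5, C7 and C8, the ring carbons of the reactant as drawn; at them C1-C8 breaks, C8-C7 rises to a double bond, C5-C1 rises to a double bond and C7-C5 drops to a single bond.

Signs aside, the labelled atoms bear 0.16 e more charge at the transition state than at the reactant end of the path.

Take 100 steps computed alike whose labelled atoms bear over 0.10 e more charge, signs aside, at the transition state: acetonitrile in the conductor-like model lowers the barrier in 64 of them, leaves it about the same in 20 and raises it in 16; this step is among the 16 with the higher barrier; in SMD acetonitrile raises this step's barrier.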